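`N#C[C:1]#[N+:6][O-:8].CC/[CH:7]=[CH:5]/C=O`

Two bonds have to be made: C1-C5 forms and O8-C7 forms. No bond of either molecule is cut outright. The nitrile oxide `N#C[C:1]#[N+:6][O-:8]` supplies C1, N6 and O8 in a row; C1 also carries a cyano group, N6 is drawn with a positive formal charge and O8 with a negative one. The enal `CC/[CH:7]=[CH:5]/C=O` supplies the two alkene carbons: C7 bears the ethyl group and C5 bears the aldehyde group. In the product `CC[C@@H:7]1[O:8][N:6]=[C:1](C#N)[C@H:5]1C=O` these five atoms make up one ring, in which O8 is joined to C7 and C1 to C5. The drawn structures show what goes with this. C1-N6 drops to a double bond, and C5-C7 drops to a single bond. The cyano group stays on C1, the aldehyde group on C5 and the ethyl group on C7, and both C5 and C7 become stereocentres of the ring.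

At the transition state the reacting atoms form a ring of five atoms, and the aldehyde carbonyl group is s-cis to the reacting C5-C7 double bond. Three questions remain open. Where on the path does the transition state lie? How high is it? And at which point of the path does each of the two new bonds reach the middle of its change?

Two conventions are needed for what follows: bond orders are Wiberg bond orders in the IAO basis and charges are IAO charges, and barriers are counted from the complex of the two partners; unless something else is named they are given in electronic energy, in the gas phase, at B3LYP-D3(BJ)/def2-SVP.

The path is followed from the reactant end, and the things to look at there are the two distances across the open ring. In the calculation, at 3% of the stretch of the path in which the bonds change the electronic energy at B3LYP-D3(BJ)/def2-SVP in the gas phase is 9.7 kcal/mol above the complex of the two partners, with C1-C5 at 2.61 Å (bond order 0.05), O8-C7 at 2.52 Å (0.06).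

The next thing to look for is the top of the profile. As to its place, the transition state comes at 31% of the stretch of the path in which the bonds change, and judged by how far the bond changes have come, the transition state is early. The energy at this point corresponds to a barrier of 14.9 kcal/mol in electronic energy above the complex of the two partners at B3LYP-D3(BJ)/def2-SVP in the gas phase. A single-point energy on the same geometries yields a barrier of 16.6 kcal/mol in electronic energy above the complex of the two partners at ωB97M-V/def2-TZVP//B3LYP-D3(BJ)/def2-SVP in the gas phase.

Beyond the top, each new bond can be followed by its bond order. For the carbon-carbon bond, C1-C5 reaches half of its change at 48% of the stretch of the path in which the bonds change. For the carbon-oxygen bond, O8-C7 reaches half of its change at 53% of that stretch. As to the course as a whole, the path runs in one stage.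

What remains is a look at the product side of the path, again at the two ring-closing distances and at the energy relative to the starting complex. Here at 74% of the stretch of the path in which the bonds change the electronic energy at B3LYP-D3(BJ)/def2-SVP in the gas phase is 6.5 kcal/mol below the complex of the two partners, with C1-C5 at 1.75 Å (bond order 0.80), O8-C7 at 1.90 Å (0.64).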